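`CC(=O)O[C@H:9]1[CH2:2][C:4](c2ccccc2)=[N:6]1`

The bonds to be made and broken, C2-C9, C2-C4, N6-C9 and C4-N6, are the four bonds of the ring in the reactant of `CC(=O)O[C@H:9]1[CH2:2][C:4](c2ccccc2)=[N:6]1>>CC(=O)O/[CH:9]=[N:6]\[C:4](c1ccccc1)=[CH2:2]`. As drawn, from left to right, this step is a four-electron ring opening of a 1-azetine. The reactant is a four-membered ring of three carbon atoms and one nitrogen atom, joined in the order C9, C2, C4, N6. C9 bears one hydrogen and the acetoxy group, attached through its ester oxygen, and it is the one stereocentre of the molecule. C2 is a methylene carbon lying between C9 and C4, across the ring from N6. C4 bears the phenyl group and holds the one double bond of the ring, which runs to N6. N6 carries nothing beyond its two ring neighbours, C4 and C9. Both structures are neutral, and the two sides of the reaction hold the same atoms. C2-C9 breaks, so the ring opens to a chain. C2-C4 rises to a double bond. N6-C9 rises to a double bond. C4-N6 drops to a single bond. The chain of the product therefore runs C2, C4, N6, C9, with two double bonds linked through N6. C2 now bears two hydrogens at a terminal methylene end, C4 bears the phenyl group, and C9 bears its hydrogen and the acetoxy group. The structure is drawn with the acetoxy group and C4 on the same side of the new double bond at N6. Geometries from B3LYP-D3(BJ)/def2-SVP; on them electronic energies in the gas phase, barriers from the reactant at its lowest located minimum. Between B3LYP-D3(BJ)/def2-SVP and B3LYP-D3(BJ)/def2-TZVP this step's barrier moves by -0.6 kcal/mol: from 39.9 kcal/mol to 39.3 kcal/mol. The class's own record, 328 steps computed alike: a median move of -1.3 kcal/mol, eight of ten from -1.7 kcal/mol to -0.7 kcal/mol: this step lies over the upper end of that span. In eight of ten or more of these steps the class's median, added to the barrier at B3LYP-D3(BJ)/def2-SVP, gave the barrier at B3LYP-D3(BJ)/def2-TZVP to within 0.6 kcal/mol: on a next step of the class computed alike allow for that much. For this step the sum did not come within the allowance: 38.6 kcal/mol, 0.7 kcal/mol from its barrier at B3LYP-D3(BJ)/def2-TZVP.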